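Two new bonds have to be made in `C/[CH:1]=[N+:4](/C)[O-:8].CCC(=O)[C:9](C)=[CH2:2]>>CCC(=O)[C@:9]1(C)[C@@H:1](C)[N:4](C)[O:8][CH2:2]1`: C1-C9 and O8-C2. C1-N4 drops to a single bond, and C9-C2 drops to a single bond as well. No bond breaks as drawn. The step drawn here, read from left to right, is a 1,3-dipolar cycloaddition of a nitrone to an alkene.

Read the partners atom by atom. In the nitrone `C/[CH:1]=[N+:4](/C)[O-:8]`, C1 carries a hydrogen and a methyl group and is doubly bonded to N4. N4 carries a second methyl group and O8, with a formal plus charge on N4 and a formal minus charge on O8. In the alkene `CCC(=O)[C:9](C)=[CH2:2]`, C9 carries a methyl group and the propanoyl group, and C2 is a methylene end. The dipole offers C1 and O8 as its two ends, with N4 in the middle, and the alkene offers C9 and C2. C1 goes to C9, and O8 goes to C2. The product `CCC(=O)[C@:9]1(C)[C@@H:1](C)[N:4](C)[O:8][CH2:2]1` holds a ring of five members. Read round, it runs C9, C1, N4, O8, C2. The propanoyl group and a methyl group stay on C9, N4 keeps its methyl group, and C1 keeps its methyl group and its hydrogen. The formal charges are gone.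

The way up is followed through the atoms that meet. The level is B3LYP-D3(BJ)/def2-SVP in the gas phase, the energies are given in electronic energy and a barrier is counted from the complex of the two partners, unless something else is named. The charges are IAO charges and the bond orders are of Wiberg's kind, in the IAO basis. The atoms to watch are C1, C9, O8 and C2: the point at 25% of the stretch of the path in which the bonds change has an electronic energy at B3LYP-D3(BJ)/def2-SVP in the gas phase of 8.4 kcal/mol above the complex of the two partners, with 2.71 Å for C1-C9 (bond order 0.08), 2.17 Å for O8-C2 (0.20).

Where does the transition state lie? The transition state comes at 52% of the stretch of the path in which the bonds change. Its shape is endo, with the carbonyl group on C9 s-cis.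

How high does it stand? The calculation finds a barrier of 14.9 kcal/mol above the complex of the two partners, in electronic energy at B3LYP-D3(BJ)/def2-SVP in the gas phase. Beside it stands a barrier of 17.7 kcal/mol above the complex of the two partners, in electronic energy at ωB97M-V/def2-TZVP//B3LYP-D3(BJ)/def2-SVP in the gas phase.

How far have the two forming bonds come at that point? At the transition state the two forming bonds stand, on average, at 43% of their change in bond order; under 40% counts as early and over 60% as late, so it is central; the per cent of the stretch measures something else, the place on the way. Along the path the bonds change in one stage.

The same four atoms, C1, C9, O8 and C2, are worth a look again: the point at 73% of the stretch of the path in which the bonds change has an electronic energy at B3LYP-D3(BJ)/def2-SVP in the gas phase of 8.4 kcal/mol above the complex of the two partners, with 2.14 Å for C1-C9 (bond order 0.54), 1.57 Å for O8-C2 (0.82). The point at 73% of that stretch is not the path's end: its energy stands 21.8 kcal/mol above the minimum at the product end of the path. The step has a reaction energy that comes to -13.4 kcal/mol between the minima at the two ends of the path, in electronic energy at B3LYP-D3(BJ)/def2-SVP in the gas phase.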